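`C[C:9]#[C:6]C.Br[B:7](Br)[Br:2]`

Start with the bonds C9-B7, C6-Br2 and B7-Br2, and read off from the drawing what each of them has to do: `C[C:9]#[C:6]C.Br[B:7](Br)[Br:2]>>C/[C:9](=[C:6](\C)[Br:2])[B:7](Br)Br`. C9-B7 forms. C6-Br2 forms. B7-Br2 breaks. The step drawn here, read from left to right, is a haloboration of an alkyne, boron and the halogen adding to one side over four centres.

Take the left side of that arrow. In `C[C:9]#[C:6]C` you have two carbon atoms, C9 and C6, joined by a triple bond, and each of them carries one methyl group. In `Br[B:7](Br)[Br:2]` you have one boron atom, B7, carrying three bromine atoms, and one of these is labelled Br2. Now the right side, `C/[C:9](=[C:6](\C)[Br:2])[B:7](Br)Br`. C9 and C6 are joined by a double bond there, each still with its methyl group. C9 holds B7, and B7 keeps the other two bromine atoms. C6 holds Br2. So Br2 has moved from boron to carbon, and B7 has taken C9 as a partner in its place.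

Two things stay open, and you will want to ask them as you go: where the transition state lies, and in what sequence the bonds change.

You need two conventions to follow the path. For the energies, barriers are counted from the complex of the two partners; unless something else is named they are given in electronic energy, in the gas phase, at B3LYP-D3(BJ)/def2-SVP. For the bonds, bond orders are Wiberg bond orders in the IAO basis and charges are IAO charges.

Begin the walk along the path by looking at C9-B7, C6-Br2 and B7-Br2 side by side: at 25% of the stretch of the path in which the bonds change the electronic energy at B3LYP-D3(BJ)/def2-SVP in the gas phase is 8.5 kcal/mol above the complex of the two partners, with C9-B7 at 1.87 Å (bond order 0.51), C6-Br2 at 2.98 Å (0.01), B7-Br2 at 2.01 Å (0.99).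

Where does the transition state lie along this path? The transition state lies at 47% of the stretch of the path in which the bonds change. How high does it stand? The calculation gives a barrier in electronic energy above the complex of the two partners at B3LYP-D3(BJ)/def2-SVP in the gas phase that comes to 9.8 kcal/mol. Next to that number you can set a barrier in electronic energy above the complex of the two partners at ωB97M-V/def2-TZVP//B3LYP-D3(BJ)/def2-SVP in the gas phase that comes to 10.4 kcal/mol. How far have the three bonds come by then? The three forming and breaking bonds have made 42% of their change in bond order at the transition state, on average: by that measure (under 40% early, over 60% late) it is central; where it lies on the way, in per cent of the stretch, is another measure.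

Do the bonds change together or one after the other? Along the path C9-B7 changes before C6-Br2, and along the path C9-B7 changes before B7-Br2. Of the remaining pair, along the path C6-Br2 and B7-Br2 change together. The path runs in two stages through a single transition state, with no minimum between them.

Now move along the path and watch Br2, with its two bonds to B7 and C6: at 76% of the stretch of the path in which the bonds change the electronic energy at B3LYP-D3(BJ)/def2-SVP in the gas phase is 0.7 kcal/mol above the complex of the two partners, with C9-B7 at 1.56 Å (bond order 0.92), C6-Br2 at 2.15 Å (0.78), B7-Br2 at 2.33 Å (0.49).

At 76% of that stretch the path is not yet at its end: the energy there lies 14.2 kcal/mol above the minimum at the product end of the path. The calculation puts the whole step at a reaction energy in electronic energy between the minima at the two ends of the path at B3LYP-D3(BJ)/def2-SVP in the gas phase that comes to -13.5 kcal/mol.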